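What does the barrier of the step below come to, and how does that number depend on the kind of energy, the level of theory and the medium?

The reactant, `C[C@@H:3]1[CH:2]=[C:4](C(=O)C(F)(F)F)[CH2:7][N:9]=[N:6]1`, is a ring of six atoms. A methyl group sits on C3, which is bonded to N6 and C2. C7 is a methylene carbon bonded to N9 and C4, and the trifluoroacetyl group sits on C4. The step as drawn is `C[C@@H:3]1[CH:2]=[C:4](C(=O)C(F)(F)F)[CH2:7][N:9]=[N:6]1>>C/[CH:3]=[CH:2]/[C:4](C(=O)C(F)(F)F)=[CH2:7].[N:9]#[N:6]`. Both C3-N6 and C7-N9 break; C3-C2 and C4-C7 rise to double bonds, C2-C4 drops to a single bond and N9-N6 rises to a triple bond. The step drawn here, read from left to right, is a retro-Diels-Alder loss of dinitrogen from a 3,6-dihydropyridazine to a diene.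

How high is the saddle point of this step above the reactant? How does that number move from one kind of energy to the next, from one level to another and with the medium? Where does the path end?

The level is ωB97M-V/def2-TZVP//B3LYP-D3(BJ)/def2-SVP in the gas phase and the energies are given in electronic energy, unless something else is named; a barrier is counted from the reactant at its lowest located minimum. On that footing the calculation finds a barrier in electronic energy above the reactant at its lowest located minimum at ωB97M-V/def2-TZVP//B3LYP-D3(BJ)/def2-SVP in the gas phase that comes to 11.6 kcal/mol.

Now the kinds of energy, one after another. With the vibrations counted in, the step has a barrier in electronic energy with zero-point energy above the reactant at its lowest located minimum at ωB97M-V/def2-TZVP//B3LYP-D3(BJ)/def2-SVP in the gas phase that comes to 10.0 kcal/mol. Next comes a barrier in enthalpy above the reactant at its lowest located minimum at ωB97M-V/def2-TZVP//B3LYP-D3(BJ)/def2-SVP in the gas phase that comes to 10.2 kcal/mol. The following entry is a barrier in free energy (harmonic, 1 atm) above the reactant at its lowest located minimum at ωB97M-V/def2-TZVP//B3LYP-D3(BJ)/def2-SVP in the gas phase that comes to 9.9 kcal/mol.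

The treatment of low modes after Grimme places each vibration's entropy between that of a harmonic oscillator and that of a free rotor, the softer the vibration the closer to the rotor, while zero-point energy and enthalpy stay harmonic. With that treatment the step has a barrier in free energy (low modes after Grimme, 1 atm) above the reactant at its lowest located minimum at ωB97M-V/def2-TZVP//B3LYP-D3(BJ)/def2-SVP in the gas phase that comes to 9.9 kcal/mol. The last change is the standard state, which brings a barrier in free energy (low modes after Grimme, 1 M) above the reactant at its lowest located minimum at ωB97M-V/def2-TZVP//B3LYP-D3(BJ)/def2-SVP in the gas phase that comes to 9.9 kcal/mol.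

The same geometries can also be taken to other levels. The barrier in electronic energy above the reactant at its lowest located minimum in the gas phase, always with the saddle point and the minima on both sides as optimised at B3LYP-D3(BJ)/def2-SVP, comes to 7.5 kcal/mol at B3LYP-D3(BJ)/def2-SVP, 6.1 kcal/mol at B3LYP-D3(BJ)/def2-TZVP, 11.0 kcal/mol at M06-2X/6-31G(d), 13.2 kcal/mol at ωB97X-D/def2-SVP and 11.6 kcal/mol at ωB97M-V/def2-TZVP. Each can be set against the level of the geometry itself. In that comparison, going from B3LYP-D3(BJ)/def2-SVP to B3LYP-D3(BJ)/def2-TZVP//B3LYP-D3(BJ)/def2-SVP, in electronic energy in the gas phase, lowers the barrier, counted from the reactant at its lowest located minimum, by 1.4 kcal/mol. Of the other two, going from B3LYP-D3(BJ)/def2-SVP to M06-2X/6-31G(d)//B3LYP-D3(BJ)/def2-SVP, in electronic energy in the gas phase, raises the barrier, counted from the reactant at its lowest located minimum, by 3.5 kcal/mol, and going from B3LYP-D3(BJ)/def2-SVP to ωB97X-D/def2-SVP//B3LYP-D3(BJ)/def2-SVP, in electronic energy in the gas phase, raises the barrier, counted from the reactant at its lowest located minimum, by 5.7 kcal/mol.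

Last comes the medium around the molecule. For the first solvent, going from the gas phase to a conductor-like polarizable continuum model of toluene at B3LYP-D3(BJ)/def2-SVP, in electronic energy, moves the barrier, counted from the reactant at its lowest located minimum, by 0.9 kcal/mol, which counts as about the same, and going from the gas phase to the SMD (solvation model based on density) continuum model of toluene at B3LYP-D3(BJ)/def2-SVP, in electronic energy, raises the barrier, counted from the reactant at its lowest located minimum, by 1.2 kcal/mol. For the second solvent, going from the gas phase to a conductor-like polarizable continuum model of acetonitrile at B3LYP-D3(BJ)/def2-SVP, in electronic energy, raises the barrier, counted from the reactant at its lowest located minimum, by 1.6 kcal/mol, and going from the gas phase to the SMD (solvation model based on density) continuum model of acetonitrile at B3LYP-D3(BJ)/def2-SVP, in electronic energy, raises the barrier, counted from the reactant at its lowest located minimum, by 2.4 kcal/mol.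

The step ends at the diene `C=C(/C=C/C)C(=O)C(F)(F)F` and `N#N`. Its balance comes out as a reaction energy of -28.3 kcal/mol in electronic energy between the minima at the two ends of the path at B3LYP-D3(BJ)/def2-SVP in the gas phase and a reaction energy of -33.1 kcal/mol in electronic energy between the minima at the two ends of the path at ωB97M-V/def2-TZVP//B3LYP-D3(BJ)/def2-SVP in the gas phase.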